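`O=[N+]([O-])c1cccc([C:4]#[N+:5][O-:1])c1.C[C:2]1=[CH:9]C1`

On C4 of `O=[N+]([O-])c1cccc([C:4]#[N+:5][O-:1])c1` sits a benzene ring carrying a nitro group at the meta position, and on C2 of `C[C:2]1=[CH:9]C1` sits a methyl group, while C9 carries one hydrogen. The product drawn from these two is `C[C@@:2]12C[C@@H:9]1[O:1][N:5]=[C:4]2c1cccc([N+](=O)[O-])c1`. The step drawn here, read from left to right, is a 1,3-dipolar cycloaddition of a nitrile oxide to an alkene.

In the nitrile oxide, C4 is triple-bonded to N5, and O1 is bonded to N5. N5 bears the formal plus charge and O1 the formal minus charge. The alkene partner is methylcyclopropene, a three-membered carbon ring with one double bond in it. That double bond is C2-C9, and the third ring atom, a methylene carbon, is joined to both C2 and C9.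

The product side is one molecule with two rings sharing an edge: a five-membered ring with oxygen and nitrogen side by side, and a three-membered carbon ring. Two bonds form, C4-C2 and O1-C9. C2-C9 drops to a single bond and is the shared edge of the two rings. C4-N5 is a double bond on the product side, and the formal charges on N5 and O1 are gone. In the product, C2 has four carbon neighbours: the methyl carbon, the methylene carbon, C9 and C4. C9 is bonded to the methylene carbon, C2, O1 and its hydrogen. C4 carries the nitrophenyl ring, C2 and N5. The drawing gives a defined configuration at C2 and at C9.

Only the level of the energy changes: the geometries are those of B3LYP-D3(BJ)/def2-SVP; by reaction energy is meant the difference between the separate, relaxed molecules of the two sides; electronic energies in the gas phase are used throughout. For this step the calculation gives a reaction energy of -59.5 kcal/mol at B3LYP/def2-SVP and of -67.4 kcal/mol at B3LYP-D3(BJ)/def2-SVP, a shift of -7.9 kcal/mol. Over 1,539 counted steps of this class, the median shift is -7.3 kcal/mol, with eight of ten between -8.8 kcal/mol and -5.9 kcal/mol; among those counted, this step lies inside that span. With a further step of this class in hand, the estimate of the reaction energy at B3LYP-D3(BJ)/def2-SVP is the value at B3LYP/def2-SVP less 7.3 kcal/mol, allowing 1.5 kcal/mol (how far the span above reaches from its median); the margin tells how well the one level can stand in for the other in this class, not how accurate either is. On this step: -59.5 kcal/mol less 7.3 kcal/mol gives -66.8 kcal/mol; the value computed at B3LYP-D3(BJ)/def2-SVP is -67.4 kcal/mol, 0.6 kcal/mol away, inside the margin. B3LYP-D3(BJ)/def2-SVP puts this step's reaction energy too high: on the same geometries ωB97M-V/def2-TZVP gives -74.5 kcal/mol.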